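`C/[CH:9]=[CH:3]/[CH:7]=[CH:5]/Cl.C[N:1]=[O:8]>>C[C@H:9]1[CH:3]=[CH:7][C@@H:5](Cl)[N:1](C)[O:8]1`

`C/[CH:9]=[CH:3]/[CH:7]=[CH:5]/C=O.C[N:1]=[O:8]>>C[C@H:9]1[CH:3]=[CH:7][C@@H:5](C=O)[N:1](C)[O:8]1`

The two reactions shown share their class: either one, taken from left to right as drawn, is a hetero-Diels-Alder reaction of a diene with a heterodienophile.

The two reactions differ in a single group on C5: a chlorine atom in the chloro member, a formyl group in the formyl member. On the left-hand side of each stand two molecules. One is a diene, a chain of the four carbons C9, C3, C7 and C5 with a methyl group on C9 and the varied group at the opposite end. The other is the heterodienophile, with a methyl group on N1. On the right-hand side of each stands one molecule, a six-membered ring of the atoms O8, N1, C5, C7, C3 and C9. Two bonds form in both reactions: C5-N1 and C9-O8. These two bonds close the ring. The bonds C3-C9, C5-C7 and N1-O8 are double on the left-hand side, and each drops to a single bond. C7-C3 rises to a double bond. On the left-hand side the varied group stands directly on C5, an end of the diene chain. On the right-hand side it stands on the same atom, now a ring carbon bonded to N1. C5 is thus itself an atom whose bonds change in each member. The second new bond lies further off, at C9, three bonds along the chain from C5.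

A difference of 1.0 kcal/mol or less is too close to call; above that, the lower reaction energy is the more negative or less positive one; right-hand side less left-hand side, taken between the separate, relaxed molecules of the two sides: that is either member's reaction energy; what is compared throughout is the electronic reaction energy in the gas phase; the same structures, those optimised at B3LYP-D3(BJ)/def2-SVP, are used at both levels.

The chloro member has a reaction energy of -33.7 kcal/mol at B3LYP-D3(BJ)/def2-SVP, the formyl member one of -28.6 kcal/mol, so that the chloro member lies 5.1 kcal/mol lower.

The chloro member's reaction energy at B3LYP-D3(BJ)/def2-TZVP amounts to -26.7 kcal/mol, the formyl member's to -20.8 kcal/mol; the chloro member's reaction energy is the lower of the two, by 5.9 kcal/mol.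

Subtracting the chloro member's reaction energy from the formyl member's gives the energy of a formal exchange: the formyl member's reaction forwards, the chloro member's backwards.

From B3LYP-D3(BJ)/def2-SVP to B3LYP-D3(BJ)/def2-TZVP, +7.0 kcal/mol is the shift of the chloro member's reaction energy and +7.8 kcal/mol that of the formyl member's; that takes the difference from +5.1 kcal/mol to +5.9 kcal/mol: a change of 0.8 kcal/mol.

In this class, where 527 pairs of 530 reactions are counted, one reaction energy shifts by 6.7 kcal/mol and a pair's difference by 0.4 kcal/mol (median sizes); in eight pairs out of ten the difference changes by 1.0 kcal/mol at most; 381 pairs can be ranked at B3LYP-D3(BJ)/def2-SVP, and at B3LYP-D3(BJ)/def2-TZVP the ranking is unchanged in 360, reversed in 2 and lost, as too close, in 19; this pair is part of that count.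

For one more pair from the class, the difference at B3LYP-D3(BJ)/def2-SVP serves as the estimate at B3LYP-D3(BJ)/def2-TZVP, to within 1.0 kcal/mol eight times out of ten; the lower member stays the lower in 360 of 381 pairs that can be ranked; for a single reaction energy the median shift is 6.7 kcal/mol, two times the difference's 0.4 kcal/mol or more; what is measured is the change of level, not the error of either level.

For this pair the rule is off by 0.8 kcal/mol, a miss within the 1.0 kcal/mol that covers eight pairs in ten; the ranking is the same both times: the chloro member lies lower at B3LYP-D3(BJ)/def2-SVP and at B3LYP-D3(BJ)/def2-TZVP.

How often such an estimate holds was counted on some computed cases of the class; for further cases it may hold less often.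

B3LYP-D3(BJ)/def2-TZVP puts the reaction energy too high: on the same geometries ωB97M-V/def2-TZVP gives -30.2 kcal/mol for the formyl member.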